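The question is how high the barrier lies for `C[B:7](C)[C:4](C)(C)[C:1](C1OCCO1)=[O:6]>>C[B:7](C)[O:6][C:1](C1OCCO1)=[C:4](C)C`, and what its transition state looks like.

At first sight the forecaster pictured boron bridging C4 and O6 in the transition state. As drawn, from left to right, this step is a 1,3-shift of boron from carbon to oxygen in an alpha-boryl ketone. In the reactant, B7 carries two methyl groups and is bonded to C4. C4 also bears two methyl groups and is joined to the carbonyl carbon C1, which carries a dioxolane ring. In the product, B7 sits on O6 and a double bond joins C1 to C4. The B7-O6 bond forms and the B7-C4 bond breaks, while C1-O6 drops to a single bond and C4-C1 rises to a double bond.

The forecaster reasoned that the boron-oxygen bond would be much stronger than the boron-carbon bond. It argued that the carbonyl oxygen would be a good donor to the empty orbital on boron, so coordination should begin at small cost. The forecaster concluded that the step should run strongly forward. Boron should be able to keep partial bonds to both ends, and the forecaster inferred from this a barrier within easy reach of such a shift. The transition state should lie early. The forecaster expected coordination of O6 to boron to be well on its way by then. It expected the boron-carbon bond to be stretched moderately from its normal value, and the forming boron-oxygen bond to remain distant from its short value in the product.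

Now the energies. Energies are given in electronic energy at ωB97M-V/def2-TZVP//B3LYP-D3(BJ)/def2-SVP in the gas phase and a barrier is counted from the reactant at its lowest located minimum, unless something else is named. The step as a whole carries a -23.8 kcal/mol reaction energy between the reactant and the product, each at its lowest located minimum, in electronic energy at ωB97M-V/def2-TZVP//B3LYP-D3(BJ)/def2-SVP in the gas phase. To get there, the calculation has the molecule cross a barrier that comes to 10.7 kcal/mol above the reactant at its lowest located minimum, in electronic energy at ωB97M-V/def2-TZVP//B3LYP-D3(BJ)/def2-SVP in the gas phase. The blind forecast of 14.0 kcal/mol for the barrier in electronic energy above the reactant at its lowest located minimum at ωB97M-V/def2-TZVP//B3LYP-D3(BJ)/def2-SVP in the gas phase proved 3.3 kcal/mol too high.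

The saddle point comes with a single imaginary frequency of 253i cm-1. Of the stretching of the two forming and breaking bonds in the imaginary mode, B7-C4 makes up 78%.

On the carbon side of boron, the path begins with B7-C4 at 1.61 Å at the reactant end of the path and reaches B7-C4 at 1.89 Å at the transition state. The forecast of 1.82 Å for B7-C4 proved 0.07 Å too short, which counts as a hit.

The oxygen side comes next. The optimised product has B7-O6 at 1.37 Å at the product end of the path, and the saddle point has B7-O6 at 1.59 Å at the transition state. The forecast of 1.80 Å for B7-O6 proved 0.21 Å too long.

The electronic picture of the saddle point comes from the bond orders. Bond orders are Wiberg bond orders in the IAO basis and charges are IAO charges, at B3LYP-D3(BJ)/def2-SVP. Boron sits between a bond order of 0.69 for B7-O6 at the transition state and a bond order of 0.54 for B7-C4. Around C1 the calculation has a bond order of 1.26 for C4-C1 and a bond order of 1.33 for C1-O6.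

How far have the bonds to boron come at this point? B7-O6 has made 57% of its change in bond order, and B7-C4 has made 41% of its change in bond order. On average the two forming and breaking bonds stand at 49% of their change in bond order. The blind forecast that the transition state would be early does not hold: this is a central transition state.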